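Take `C=[CH:5][CH3:2].C#C[C:8](C)=[CH2:3]>>C=[C:5]=[CH2:2].C#C[CH:8](C)[CH3:3]`: with H2-C3 and C8-H5 to be made and C2-H2 and C5-H5 to be broken, what sort of step is this, and what margin do I keep on the barrier of a further one like it?

Two carbon-hydrogen bonds form, two carbon-hydrogen bonds break, a carbon-carbon single bond becomes a double bond and a carbon-carbon double bond becomes a single bond: this pattern the step shares with the other members of its class, steps that start from two molecules, all from a public data set, all recomputed at one level. Membership goes by the changing bonds and by which of them share an atom, not by what else the molecules bear; the largest member has 10 non-hydrogen atoms.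

One molecule is propene, `C=[CH:5][CH3:2]`. Its methyl carbon C2 carries H2 beside two other hydrogens, and its middle carbon C5 carries H5, with a double bond from C5 to a terminal methylene group. The partner, `C#C[C:8](=[CH2:3])C`, holds a carbon-carbon double bond and a carbon-carbon triple bond: C8 bears a methyl group and an ethynyl group, and the double bond C8-C3 joins it to the terminal methylene carbon C3. C2-C5 rises to a double bond and C8-C3 drops to a single bond. At the saddle point the reacting atoms form a ring of six atoms, running C2, H2, C3, C8, H5, C5 and back to C2. Of the products, `C=[C:5]=[CH2:2]` is allene, with C5 bearing two double bonds and C2 a methylene end. In `C#C[CH:8](C)[CH3:3]`, C8 is a tertiary carbon bearing the former H5, and C3 is a methyl carbon bearing the former H2.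

The two barriers told here count from the separated molecules; in this class two molecules meet at the saddle point; all at B3LYP-D3(BJ)/def2-SVP, geometries and harmonic frequencies too, as ideal gases at 298.15 K and 1 atm each. To reach a free energy of activation the electronic barrier is corrected for zero-point energy, for thermal enthalpy and, through minus the temperature times its change, for entropy. For this step the calculation gives 51.7 kcal/mol in electronic energy and 60.3 kcal/mol in free energy: its correction is +8.6 kcal/mol. Two molecules become one unit at the saddle point, so free motion turns into vibration: the entropy term alone comes to +12.4 kcal/mol. Counted over 74 of the class's steps, the correction has a median of +8.1 kcal/mol; the middle four fifths reach from +7.2 kcal/mol to +9.0 kcal/mol; the step told here lies inside that range. An estimate for a further step of the class: its electronic barrier and 8.1 kcal/mol on top, give or take 0.9 kcal/mol; at least four counted steps in five bear that out. Checked on this step itself: 59.8 kcal/mol from the rule, 60.3 kcal/mol from the calculation, a distance of 0.5 kcal/mol, inside the margin. On the same geometries the more reliable ωB97M-V/def2-TZVP gives this step an electronic barrier of 61.6 kcal/mol.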